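`CO[c:9]1[cH:6][cH:1]c(=O)o[cH:5]1.CO[C:2]#[C:7]C>>CO[C:9]1=[CH:6][C@@H:1]2C(=O)O[C@H:5]1[C:2](OC)=[C:7]2C`

`CO[c:9]1[cH:6][cH:1]c(=O)o[cH:5]1.CS[C:2]#[C:7]C>>CO[C:9]1=[CH:6][C@H:1]2C(=O)O[C@@H:5]1[C:2](SC)=[C:7]2C`

The two reactions drawn here belong to one class: read from left to right, each is a Diels-Alder reaction of a 2-pyrone with an alkyne.

The methoxy member and the methylthio member share one diene: the same pyrone, a six-membered lactone ring. A methoxy group of the ring stands on C9, which lies between C6 and C5 and is the same in both members. C5 is bonded to the ring oxygen, C1 to the carbonyl carbon, and these two carbons are the ends of the diene. The partner in each member is an alkyne with a methyl group on C7. Two bonds form, C1-C7 and C5-C2, and no bond breaks as drawn. C7-C2, a triple bond in the alkyne, becomes a double bond in the product. C1-C6 and C9-C5 each drops to a single bond, and C6-C9 rises to a double bond. The one group that is changed sits directly on C2, an atom that gains a bond: a methoxy group in the methoxy member, a methylthio group in the methylthio member. Each product is a bridged bicyclic lactone with C1 and C5 as bridgeheads, linked through the lactone unit, through C6 and C9, and through C7 and C2. The changed group remains on C2, now a carbon of an alkene.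

Electronic energy and the gas phase apply to every barrier here; the two barriers have the same kind of zero: the separated molecules; the geometries come from B3LYP-D3(BJ)/def2-SVP for both levels; gaps of 1.0 kcal/mol or less are left uncalled.

The methoxy member comes to a barrier of 14.2 kcal/mol at B3LYP-D3(BJ)/def2-SVP, the methylthio member to one of 15.7 kcal/mol; the methoxy member's is the lower by 1.5 kcal/mol.

At B3LYP-D3(BJ)/def2-TZVP the calculation gives 18.5 kcal/mol for the methoxy member and 19.3 kcal/mol for the methylthio member: the two lie 0.8 kcal/mol apart, too close to call.

Set against B3LYP-D3(BJ)/def2-SVP, B3LYP-D3(BJ)/def2-TZVP moves the methoxy member's barrier by +4.3 kcal/mol and the methylthio member's by +3.6 kcal/mol; with its sign, as the methylthio member's barrier less the methoxy member's, the gap reads +1.5 kcal/mol and then +0.8 kcal/mol: a move of 0.7 kcal/mol.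

Among 533 counted pairs that 315 reactions of the class form, a single barrier moves by a median of 3.7 kcal/mol, the gap of a pair by a median of 0.5 kcal/mol, signs left aside; eight of ten gaps stay within 1.0 kcal/mol; counted over the 344 pairs whose gap is called at B3LYP-D3(BJ)/def2-SVP: the same order at B3LYP-D3(BJ)/def2-TZVP in 296, the other order in none, too close to call in 48; this pair is one of those counted.

Where a further pair of the class comes in, the gap at B3LYP-D3(BJ)/def2-SVP stands for the gap at B3LYP-D3(BJ)/def2-TZVP, give or take 1.0 kcal/mol in eight cases of ten; a single barrier is another matter: its median move, 3.7 kcal/mol, is at least twice the gap's, 0.5 kcal/mol; what is counted is what the change of level does to a pair's gap, not the error of either level.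

This pair's own move of the gap, 0.7 kcal/mol, lies within the 1.0 kcal/mol that covers eight cases of ten; the methoxy member has the lower barrier at B3LYP-D3(BJ)/def2-SVP; at B3LYP-D3(BJ)/def2-TZVP the two are too close to call.

How often such an estimate holds was counted on some computed cases of the class; for further cases it may hold less often.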